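How far along its path does the saddle point lie when these two ketenes join, and does this step go with the others of its class?

Let us begin with the drawing: `O=[C:6]=[CH:9]Cl.ClC=[C:8]=[O:1]>>O=[C:6]1[C@@H:9](Cl)/[C:8](=C/Cl)[O:1]1`. Read the reactant side atom by atom. Both molecules are the same compound, chloroketene, and the labels give each copy a different job. In one copy, C6 is the central carbon of the ketene. It carries a doubly bonded oxygen without a label and is doubly bonded to C9. C9 is the terminal carbon and bears one chlorine atom and one hydrogen atom. In the other copy, C8 is the central carbon. It is doubly bonded to O1, the ketene oxygen, and on its other side to an unlabelled carbon that bears one chlorine atom and one hydrogen atom. Chlorine therefore sits directly on C9, and it sits on the carbon next to C8.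

The step drawn here, read from left to right, is a [2+2] cycloaddition of two ketenes to a 4-alkylidene beta-lactone (the diketene type).

Now take the changes from the labels. The product, `O=[C:6]1[O:1]/[C:8](=C\Cl)[C@@H:9]1Cl`, contains a four-membered ring of three carbons and one oxygen. Walking round it, you pass C6, C9, C8 and O1, and O1 is bonded back to C6. The new bond C9-C8 joins the chlorine-bearing end of one ketene to the central carbon of the other. The new bond C6-O1 joins C6, the central carbon that carries the unlabelled oxygen, to O1, the oxygen of the other copy. Two bonds form in this way. C9-C6 drops to a single bond, and C8-O1 drops to a single bond.

Look also at what stays. C6 keeps its doubly bonded oxygen, which now stands outside the ring as a carbonyl group. C8 keeps its double bond to the chlorine-bearing carbon, and that double bond also stands outside the ring, drawn with a defined geometry. C9 now has four single bonds, to C6, C8, chlorine and hydrogen, and it is drawn as a stereocentre with one configuration.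

A path was followed from the saddle point down to both ends. How far have C9-C8 and C6-O1 come at that saddle point?

At B3LYP-D3(BJ)/def2-SVP in the gas phase: electronic energies, counted from the complex of the two partners; a bond's progress is the share made of its change in Wiberg bond order between the path's two ends. 15.5 kcal/mol up to the saddle point, -32.3 kcal/mol from end to end of the path. At the saddle point C9-C8 measures 1.79 Å (bond order 0.54) and C6-O1 measures 2.60 Å (bond order 0.09). The 251 steps of its class, computed alike, have a median of 33% for how far the two forming bonds have come at the saddle point, and eight of ten lie between 26% and 44%; here it is 32% on the mean: this step lies inside that span. Of these steps the half with a reaction energy of -30.8 kcal/mol or under has its saddle points at a median of 28%, the other half at 39%: in this class the bonds have come less far at the saddle points of the more downhill steps; this step is of the more downhill half. Three classes, computed alike and ordered by their median reaction energies, each with that median and, behind it, the median of how far the bonds have come at its saddle points: a 1,3-dipolar cycloaddition of a sulfine (a thiocarbonyl oxide) to an alkyne, 405 steps: -57.5 kcal/mol, 30%; this step's class, 251 steps: -30.8 kcal/mol, 33%; a loss of carbon monoxide from a furan-2,3-dione to an alpha-oxoketene, 158 steps: +18.8 kcal/mol, 69%. In 97 of every 100 steps of this step's class the bond that stands in C9-C8's place is further along at the saddle point than the one in C6-O1's, in 0 the other way round; in 3 the two are level or no call can be made; in this step C9-C8 is the further along. A next step of this step's class has 11 points to allow for around the class's median: eight of ten or more of its steps keep within that; less far the more downhill that next step is. At the more reliable ωB97M-V/def2-TZVP the median reaction energy for the 1,3-dipolar cycloaddition of a sulfine to an alkyne would be about -50 kcal/mol in place of -57.5 kcal/mol.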